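Let us begin with what the forecaster had in front of it: the structures, the bonds that change, the level and the medium, and no number of the calculation. We put the step on the board as it came: `COC(=O)[c:6]1nc[cH:9][n:4][n:8]1.c1cncc([C:2]#[CH:1])c1>>COC(=O)[c:6]1nc[cH:9][cH:1][c:2]1-c1cccnc1.[N:4]#[N:8]`. The step drawn here, read from left to right, is a Diels-Alder reaction of a triazine or pyridazine with an alkyne in which dinitrogen leaves in the same kinetic step. From the saddle point the path followed at this level leads down to the aromatic ring and N2 and passes the bicyclic adduct's geometry without stopping at a minimum. Of the two molecules, partner A is `COC(=O)[c:6]1nc[cH:9][n:4][n:8]1`, which bears N4, C6, N8 and C9, and partner B is `[CH:1]#[C:2]c1cccnc1`, which bears C1 and C2.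

We read the drawing slowly. Partner A is a six-membered ring that holds three nitrogens. In that ring, C6 carries the ester group and is bonded to N8 and to a further ring nitrogen. C9 carries a hydrogen and is bonded to N4, and N4 is bonded to N8. Partner B ends in C1, which carries a hydrogen, and C2, which carries the pyridyl ring. Two bonds must form, C6-C2 and C9-C1. Two must break, C6-N8 and N4-C9, and N4 and N8 leave as dinitrogen.

Now we follow the forecaster's reasoning. The forecaster reasoned that the pyridyl group would withdraw electrons, so that the alkyne would be a poorly activated partner. Bending a linear unit into the forming bonds should also cost energy. The forecaster concluded that the alkyne should react reluctantly. For the two new bonds, the forecaster argued that they would not form in step. The forecaster reasoned that two nitrogen neighbours and the ester group would make C6 the most electrophilic site of the ring. C9 should be less depleted with only one nitrogen neighbour. C6-C2 should therefore be the shorter forming bond at the saddle, and C9-C1 should lag behind it. The forecaster judged that C6-N8 and N4-C9 would break only after the carbon framework was committed. The whole change should be strongly downhill, and the forecaster reasoned that this would place the saddle close to the reactants. The forecaster concluded that the transition state would be early.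

Now we turn to the calculation, and we fix our conventions. Energies are given in electronic energy with zero-point energy at B3LYP-D3(BJ)/def2-SVP in the gas phase, unless something else is named, and a barrier is counted from the separated molecules. We begin with the frontier orbitals of the two partners. Partner A has the HOMO of partner A at -6.7 eV and the LUMO of partner A at -2.5 eV. Partner B has the HOMO of partner B at -6.9 eV and the LUMO of partner B at -1.5 eV. Pairing them across the board, the gap from the HOMO of partner A to the LUMO of partner B, 5.2 eV, is larger than the gap from the HOMO of partner B to the LUMO of partner A, 4.4 eV.

Both partners have to change shape on the way to the saddle. For the ring, the calculation asks for 21.1 kcal/mol of electronic energy to distort partner A into its transition-state shape at B3LYP-D3(BJ)/def2-SVP in the gas phase. For the alkyne, next comes 11.6 kcal/mol of electronic energy to distort partner B into its transition-state shape at B3LYP-D3(BJ)/def2-SVP in the gas phase. Set against these costs stands an electronic interaction energy of -19.5 kcal/mol between the two distorted partners at the transition state at B3LYP-D3(BJ)/def2-SVP in the gas phase. Our opening figure for the climb is a barrier of 13.3 kcal/mol in electronic energy above the separated molecules at B3LYP-D3(BJ)/def2-SVP in the gas phase. The figure we carry forward is a barrier of 13.9 kcal/mol in electronic energy with zero-point energy above the separated molecules at B3LYP-D3(BJ)/def2-SVP in the gas phase. The blind forecast of 27.0 kcal/mol for the barrier in electronic energy with zero-point energy above the separated molecules at B3LYP-D3(BJ)/def2-SVP in the gas phase was 13.1 kcal/mol too high.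

Now we draw the saddle itself, beginning at C6: the optimised structure has C6-C2 measuring 2.54 Å at the transition state. The forecast of 2.20 Å for C6-C2 was 0.34 Å too short. At the other end of partner B, the calculation shows C9-C1 measuring 1.95 Å. The forecast of 2.40 Å for C9-C1 was 0.45 Å too long.

Next we look at the ring bonds that must break. They start from C6-N8 measuring 1.34 Å at the reactant end of the path and N4-C9 measuring 1.33 Å. Then come C6-N8 measuring 1.37 Å at the transition state and N4-C9 measuring 1.40 Å.

How far has each bond come? We need a measure for that, and by bond order is meant the Wiberg bond order in the IAO basis, by charge the IAO charge. For the bonds that form, C6-C2 stands at 14% of its change in bond order at the transition state, and C9-C1 stands at 33% of its change in bond order. For the bonds that break, C6-N8 stands at 12% of its change in bond order, and N4-C9 stands at 19% of its change in bond order. The four forming and breaking bonds have made 19% of their change in bond order on average. The blind forecast that the transition state would be early holds: the transition state is early. With the geometries unchanged, a better level, ωB97M-V/def2-TZVP, gives this step an electronic barrier of 20.8 kcal/mol.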